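Which bonds are made and broken in `CC[C:1](C)=[N+:4]=[N-:3].N#CC[CH:2]=[CH2:7]>>CC[C@@:1]1(C)[N:4]=[N:3][CH2:7][C@H:2]1CC#N`, and what barrier does this step have in two kinds of calculation?

C1-C2 and N3-C7 have to be made, and no bond is broken outright: C1-N4 drops to a single bond, and C2-C7 drops to a single bond. The step drawn here, read from left to right, is a 1,3-dipolar cycloaddition of a diazo compound to an alkene.

The diazo compound is `CC[C:1](C)=[N+:4]=[N-:3]`. Its carbon, C1, carries a methyl group and an ethyl group and is double-bonded to N4. N4 bears the formal positive charge and is double-bonded to N3, the end nitrogen, which bears the formal negative charge. The alkene is `N#CC[CH:2]=[CH2:7]`. Its inner carbon, C2, carries one hydrogen and a cyanomethyl group, and its outer carbon, C7, is a methylene end. The cyano group stands one carbon away from C2 and has no bond that changes in this step. Within the diazo unit, the two outer atoms C1 and N3 take up the new bonds, while N4 takes on no new atom. C1 pairs with the substituted alkene carbon C2, and N3 pairs with the methylene end C7.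

The product, `CC[C@@:1]1(C)[N:4]=[N:3][CH2:7][C@H:2]1CC#N`, is a five-membered ring of C1, C2, C7, N3 and N4, with a double bond between the two nitrogens and no formal charges. C1 now bears four non-hydrogen neighbours: the methyl group, the ethyl group, N4 and C2. C1 and C2 are both stereocentres, each drawn with a defined configuration.

Both barriers are electronic energies in the gas phase, counted from the separated molecules, on geometries from B3LYP-D3(BJ)/def2-SVP. +3.6 kcal/mol: by so much this step's barrier moves from B3LYP-D3(BJ)/def2-SVP, 8.5 kcal/mol, to ωB97M-V/def2-TZVP, 12.1 kcal/mol. Among the 633 steps of its class computed alike the median move is +4.0 kcal/mol; between +3.2 kcal/mol and +5.8 kcal/mol lie eight of ten: this step lies inside that span. A next step of this class computed alike: its barrier at B3LYP-D3(BJ)/def2-SVP plus the class's median, give or take 1.8 kcal/mol, is what to expect at ωB97M-V/def2-TZVP: it held in eight of ten or more of these steps. On this step itself 8.5 kcal/mol with the median added gives 12.5 kcal/mol, 0.4 kcal/mol from the 12.1 kcal/mol at ωB97M-V/def2-TZVP: within that allowance.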